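The bonds we have to make and break stand in this reaction: `CC(C)(C)[N+:9]([B-:6](F)(F)[CH2:5][CH:2]=[CH2:7])=[CH2:4]>>CC(C)(C)[N:9]([B:6](F)F)[CH2:4][CH2:7][CH:2]=[CH2:5]`. C7-C4 forms and C5-B6 breaks. On the left, C5 is the methylene end of the allyl group and is bonded to B6, which carries two fluorines and is joined to N9. N9 bears the tert-butyl group, is doubly bonded to C4 and carries the positive formal charge, while B6 carries the negative one. C7 is the other end of the allyl group, doubly bonded to C2. Going across to the right, C2-C5 rises to a double bond, C7-C2 drops to a single bond and N9-C4 drops to a single bond. The formal charges are gone on the right, and the allyl group is attached to C4 through C7. As drawn, from left to right, this step is a transfer of the allyl group from boron to the imine carbon within the adduct of an allylborane with an imine, over a ring of six, giving an aminoborane.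

At the saddle point the reacting atoms form a ring of six atoms, C4, C7, C2, C5, B6 and N9, and that ring is a chair. The saddle point and the minima on both sides are optimised at B3LYP-D3(BJ)/def2-SVP, and every other level here is a single point on those geometries.

What happens to the barrier of this one saddle point when we change the level? Which way does each shift go, and by how much? How high does the barrier stand at each level, and what reaction energy goes with each?

For the energies that come, unless something else is named, barriers are counted from the reactant at its lowest located minimum and given in electronic energy, in the gas phase, at B3LYP-D3(BJ)/def2-SVP. We take the shifts one level at a time, each counted from the level of the geometry. With the same basis set and a second functional, from B3LYP-D3(BJ)/def2-SVP to PBE0-D3(BJ)/def2-SVP//B3LYP-D3(BJ)/def2-SVP the barrier, counted from the reactant at its lowest located minimum, falls by 1.9 kcal/mol; both barriers are in electronic energy in the gas phase. A third functional and another basis set come next: from B3LYP-D3(BJ)/def2-SVP to M06-2X/6-311+G(d,p)//B3LYP-D3(BJ)/def2-SVP the barrier, counted from the reactant at its lowest located minimum, rises by 2.4 kcal/mol; both barriers are in electronic energy in the gas phase. With that basis set kept and a fourth functional, from B3LYP-D3(BJ)/def2-SVP to ωB97X-D/6-311+G(d,p)//B3LYP-D3(BJ)/def2-SVP the barrier, counted from the reactant at its lowest located minimum, rises by 3.2 kcal/mol; both barriers are in electronic energy in the gas phase. With that functional kept and a third basis set, from B3LYP-D3(BJ)/def2-SVP to ωB97X-D/def2-TZVP//B3LYP-D3(BJ)/def2-SVP the barrier, counted from the reactant at its lowest located minimum, rises by 2.9 kcal/mol; both barriers are in electronic energy in the gas phase.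

Now the barriers themselves, in the same sequence of levels. The calculation gives the step an 8.3 kcal/mol barrier at B3LYP-D3(BJ)/def2-SVP in the gas phase, in electronic energy, above the reactant at its lowest located minimum. Next on the board we write a 6.4 kcal/mol barrier at PBE0-D3(BJ)/def2-SVP//B3LYP-D3(BJ)/def2-SVP in the gas phase, in electronic energy, above the reactant at its lowest located minimum. Beneath it goes a 10.7 kcal/mol barrier at M06-2X/6-311+G(d,p)//B3LYP-D3(BJ)/def2-SVP in the gas phase, in electronic energy, above the reactant at its lowest located minimum. Then comes an 11.5 kcal/mol barrier at ωB97X-D/6-311+G(d,p)//B3LYP-D3(BJ)/def2-SVP in the gas phase, in electronic energy, above the reactant at its lowest located minimum. The row closes with an 11.2 kcal/mol barrier at ωB97X-D/def2-TZVP//B3LYP-D3(BJ)/def2-SVP in the gas phase, in electronic energy, above the reactant at its lowest located minimum.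

That leaves the two ends of the step, `C=CC[B-](F)(F)[N+](=C)C(C)(C)C` and `C=CCCN(B(F)F)C(C)(C)C`. What lies between them at each level? Between these ends the calculation has a reaction energy of -21.7 kcal/mol at B3LYP-D3(BJ)/def2-SVP in the gas phase, in electronic energy, between the reactant and the product, each at its lowest located minimum. Next we write down a reaction energy of -23.3 kcal/mol at PBE0-D3(BJ)/def2-SVP//B3LYP-D3(BJ)/def2-SVP in the gas phase, in electronic energy, between the reactant and the product, each at its lowest located minimum. Beneath it goes a reaction energy of -21.1 kcal/mol at M06-2X/6-311+G(d,p)//B3LYP-D3(BJ)/def2-SVP in the gas phase, in electronic energy, between the reactant and the product, each at its lowest located minimum. Then comes a reaction energy of -22.3 kcal/mol at ωB97X-D/6-311+G(d,p)//B3LYP-D3(BJ)/def2-SVP in the gas phase, in electronic energy, between the reactant and the product, each at its lowest located minimum. The row closes with a reaction energy of -23.9 kcal/mol at ωB97X-D/def2-TZVP//B3LYP-D3(BJ)/def2-SVP in the gas phase, in electronic energy, between the reactant and the product, each at its lowest located minimum.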